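`CC[C@@H:3](CC#N)[C:4](=O)[CH:9]=[N+:7]=[N-:5]`

The carbonyl carbon C4 has two carbon neighbours. C3 bears an ethyl group, a cyanomethyl group and one hydrogen, and C9 bears one hydrogen and the diazo nitrogens N7 and N5. The reaction as drawn is `CC[C@@H:3](CC#N)[C:4](=O)[CH:9]=[N+:7]=[N-:5]>>CC[C@@H:3](CC#N)[CH:9]=[C:4]=O.[N:7]#[N:5]`. As drawn, from left to right, this step is a Wolff rearrangement. The C3-C9 bond forms, while C3-C4 and C9-N7 break. C4-C9 rises to a double bond, and N5-N7 rises to a triple bond as N7 and N5 leave as dinitrogen. C3 thus moves from C4 to C9 in the same step.

The forecaster judged that a secondary alkyl group should migrate reasonably well. It expected the cyano group to work slightly against that migration. The forecaster reasoned that the loss of dinitrogen should ease the climb. The forecaster inferred the height of the barrier from the decomposition of diazo compounds on gentle heating. The release of dinitrogen was expected to govern the energy of the whole step. The forecaster assumed that a ketene should be somewhat less stable than an ordinary ketone. It reasoned that the loss of the charge-separated diazo bonding should more than make up for that. The forecaster assumed that electronic energies would carry no entropy gain from the released gas. The forecaster concluded that the step should be clearly exothermic.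

Heights need a reference. The level is ωB97M-V/def2-TZVP//B3LYP-D3(BJ)/def2-SVP in the gas phase and the energies are given in electronic energy, unless something else is named; a barrier is counted from the reactant at its lowest located minimum. The calculation arrives at a barrier of 38.6 kcal/mol in electronic energy above the reactant at its lowest located minimum at ωB97M-V/def2-TZVP//B3LYP-D3(BJ)/def2-SVP in the gas phase. The blind forecast of 30.0 kcal/mol for the barrier in electronic energy above the reactant at its lowest located minimum at ωB97M-V/def2-TZVP//B3LYP-D3(BJ)/def2-SVP in the gas phase was 8.6 kcal/mol too low.

The path offers a second starting point, the minimum at its reactant end. The step then needs a barrier of 37.6 kcal/mol in electronic energy above the minimum at the reactant end of the path at ωB97M-V/def2-TZVP//B3LYP-D3(BJ)/def2-SVP in the gas phase.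

Other levels can be applied to the same geometries. On the geometries optimised at B3LYP-D3(BJ)/def2-SVP, the saddle point's and those of the minima on both sides, the barrier in electronic energy above the reactant at its lowest located minimum in the gas phase comes to 48.3 kcal/mol at B3LYP-D3(BJ)/def2-SVP, 41.3 kcal/mol at M06-2X/6-311+G(d,p), 47.8 kcal/mol at PBE0-D3(BJ)/def2-TZVP, 42.8 kcal/mol at ωB97X-D/6-311+G(d,p) and 38.6 kcal/mol at ωB97M-V/def2-TZVP. Each of these can also be set against the level of the geometries. Set against B3LYP-D3(BJ)/def2-SVP, M06-2X/6-311+G(d,p)//B3LYP-D3(BJ)/def2-SVP lowers the barrier, counted from the reactant at its lowest located minimum, by 7.1 kcal/mol, both in electronic energy in the gas phase, while set against B3LYP-D3(BJ)/def2-SVP, ωB97X-D/6-311+G(d,p)//B3LYP-D3(BJ)/def2-SVP lowers the barrier, counted from the reactant at its lowest located minimum, by 5.5 kcal/mol, both in electronic energy in the gas phase. Set against B3LYP-D3(BJ)/def2-SVP, PBE0-D3(BJ)/def2-TZVP//B3LYP-D3(BJ)/def2-SVP moves the barrier, counted from the reactant at its lowest located minimum, by 0.5 kcal/mol, which counts as about the same, both in electronic energy in the gas phase.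

The medium comes last, with two continuum treatments of each of two solvents. Going from the gas phase to a conductor-like polarizable continuum model of acetonitrile at B3LYP-D3(BJ)/def2-SVP, in electronic energy, moves the barrier, counted from the reactant at its lowest located minimum, by 0.6 kcal/mol, which counts as about the same, while going from the gas phase to the SMD (solvation model based on density) continuum model of acetonitrile at B3LYP-D3(BJ)/def2-SVP, in electronic energy, raises the barrier, counted from the reactant at its lowest located minimum, by 1.1 kcal/mol. For the second solvent, going from the gas phase to a conductor-like polarizable continuum model of toluene at B3LYP-D3(BJ)/def2-SVP, in electronic energy, moves the barrier, counted from the reactant at its lowest located minimum, by 0.3 kcal/mol, which counts as about the same, while going from the gas phase to the SMD (solvation model based on density) continuum model of toluene at B3LYP-D3(BJ)/def2-SVP, in electronic energy, raises the barrier, counted from the reactant at its lowest located minimum, by 1.2 kcal/mol.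

Past the saddle point, the step ends in `CC[C@H](C=C=O)CC#N` and `N#N`. The calculation yields a reaction energy in electronic energy between the separate, relaxed molecules of the two sides at ωB97M-V/def2-TZVP//B3LYP-D3(BJ)/def2-SVP in the gas phase that comes to -33.0 kcal/mol. The blind forecast of -20.0 kcal/mol for the reaction energy in electronic energy between the separate, relaxed molecules of the two sides at ωB97M-V/def2-TZVP//B3LYP-D3(BJ)/def2-SVP in the gas phase was 13.0 kcal/mol too high. The two ends of the path carry a reaction energy in electronic energy between the minima at the two ends of the path at ωB97M-V/def2-TZVP//B3LYP-D3(BJ)/def2-SVP in the gas phase that comes to -35.2 kcal/mol and a reaction energy in electronic energy between the minima at the two ends of the path at B3LYP-D3(BJ)/def2-SVP in the gas phase that comes to -24.6 kcal/mol.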